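Which bonds have to be made and broken in this reaction, `O=[c:6]1[o:9][c:2](-c2ccccc2)[n:1][n:7]1-c1cccc(Cl)c1>>O=[C:6]=[O:9].Clc1cccc([N-:7][N+:1]#[C:2]c2ccccc2)c1`?

The step drawn here, read from left to right, is a loss of carbon dioxide from a 1,3,4-oxadiazol-2(3H)-one to a nitrile imine.

Two bonds have to break, C2-O9 and N7-C6, and no bond forms between atoms that are apart in the reactant. Two further bonds change their order, C2-N1 and C6-O9. Let us read the reactant, `O=[c:6]1[o:9][c:2](-c2ccccc2)[n:1][n:7]1-c1cccc(Cl)c1`, around its ring. The ring has five atoms, running C6, O9, C2, N1, N7 and back to C6: two carbons, one oxygen and two nitrogens. C6 is a carbonyl carbon. It carries an oxygen outside the ring, and its two ring neighbours are O9 and N7. C2 is joined to O9, bears an unsubstituted phenyl group and is drawn with a double bond to N1. N1 carries no substituent, and its other ring neighbour is N7. N7 bears a phenyl ring with a chlorine at the meta position, counted from the ring carbon attached to N7.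

Cutting C2-O9 and N7-C6 opens the ring at two places and gives two molecules. C6 departs with O9 and the carbonyl oxygen as `O=[C:6]=[O:9]`, in which C6-O9 rises to a double bond. The other product, `Clc1cccc([N-:7][N+:1]#[C:2]c2ccccc2)c1`, is an open chain. In it C2, with its phenyl group, has a triple bond to N1, N1 carries a formal positive charge, and N7, with its chlorophenyl ring, carries a formal negative charge.

Counted from the reactant at its lowest located minimum: electronic energies, gas phase, geometries from B3LYP-D3(BJ)/def2-SVP throughout. +0.1 kcal/mol: by so much this step's barrier moves from B3LYP/def2-SVP, 53.1 kcal/mol, to B3LYP-D3(BJ)/def2-SVP, 53.2 kcal/mol. The class's own record, 54 steps computed alike: a median move of +0.1 kcal/mol, eight of ten from -0.1 kcal/mol to +0.2 kcal/mol: this step lies inside that span. The class's median move, +0.1 kcal/mol, is small: what counts on a next step of this class computed alike is the allowance: the barrier at B3LYP/def2-SVP with the median added came within 0.2 kcal/mol of the barrier at B3LYP-D3(BJ)/def2-SVP in eight of ten or more of these steps. For this step too the sum came within the allowance: 53.2 kcal/mol, 0.0 kcal/mol from its barrier at B3LYP-D3(BJ)/def2-SVP; without the median added the miss is 0.1 kcal/mol; this step is one of the 54 steps counted.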